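`O=[S@@:3](c1ncco1)[O:6][CH2:9][CH:1]=[CH2:8]>>O=[S:3](c1ncco1)([CH2:8][CH:1]=[CH2:9])=[O:6]`

`COc1cccc([S@@:3](=O)[O:6][CH2:9][CH:1]=[CH2:8])c1>>COc1cccc([S:3](=O)([CH2:8][CH:1]=[CH2:9])=[O:6])c1`

As drawn, from left to right, either reaction is a [2,3] rearrangement of an allyl sulfinate to an allyl sulfone.

The single change between the two structures is the group on S3. In the oxazol-2-yl member that group is an oxazole ring of five atoms, one oxygen, one nitrogen and three carbons, bonded to S3 through the carbon between its oxygen and its nitrogen. In the 3-methoxyphenyl member it is a benzene ring of six carbons, with a methoxy group at the third ring position, counted from the carbon bonded to S3. The rest of the molecule is common to both. S3 carries a doubly bonded oxygen and O6, and O6 carries the allyl chain: C9 is a methylene, C1 is its neighbour, and C8 is the methylene end of the double bond. In both reactions the new bond C8-S3 forms and C9-O6 breaks. C8-C1 drops to a single bond, C1-C9 rises to a double bond, and O6-S3 rises to a double bond. The changed group sits directly on S3, an atom that gains a bond. The products are allyl sulfones: S3 bears two doubly bonded oxygens, its ring group and the allyl chain, now attached through C8, with C9 as the methylene end of the double bond.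

All barriers here are electronic energies in the gas phase; either member's barrier starts from the reactant at its lowest located minimum; no lower barrier is named where the two lie within 1.0 kcal/mol; the geometries come from B3LYP-D3(BJ)/def2-SVP for both levels.

At B3LYP-D3(BJ)/def2-SVP the barrier is 38.2 kcal/mol for the oxazol-2-yl member and 33.6 kcal/mol for the 3-methoxyphenyl member; between the two lies a gap of 4.6 kcal/mol, the 3-methoxyphenyl member being the lower.

The barriers at ωB97M-V/def2-TZVP are 39.1 kcal/mol for the oxazol-2-yl member and 34.9 kcal/mol for the 3-methoxyphenyl member, a gap of 4.2 kcal/mol with the 3-methoxyphenyl member as the lower.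

From B3LYP-D3(BJ)/def2-SVP to ωB97M-V/def2-TZVP the oxazol-2-yl member's barrier moves by +0.9 kcal/mol and the 3-methoxyphenyl member's by +1.3 kcal/mol; the 3-methoxyphenyl member's barrier less the oxazol-2-yl member's makes a gap of -4.6 kcal/mol before the change and of -4.2 kcal/mol after, a move of 0.4 kcal/mol.

Over 69 counted pairs, made of 54 reactions of this class, 1.2 kcal/mol is the median size of a barrier's move and 0.5 kcal/mol that of a gap's; eight of ten gaps move by 0.9 kcal/mol or less; of the 43 pairs whose gap is called at B3LYP-D3(BJ)/def2-SVP, the order at ωB97M-V/def2-TZVP is the same in 36, the reverse in none and too close to call in 7; this pair is among those counted.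

For a further pair of this class, the gap at B3LYP-D3(BJ)/def2-SVP stands for the gap at ωB97M-V/def2-TZVP, give or take 0.9 kcal/mol in eight cases of ten; the barriers themselves move at least twice as far: 1.2 kcal/mol in the median against 0.5 kcal/mol; how true either level is lies outside these numbers.

This pair's own move of the gap, 0.4 kcal/mol, lies within the 0.9 kcal/mol that covers eight cases of ten; and the order stands: the lower barrier is the 3-methoxyphenyl member's at B3LYP-D3(BJ)/def2-SVP and at ωB97M-V/def2-TZVP.

How often such an estimate holds was counted on some computed cases of the class; for further cases it may hold less often.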